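`C[C:2]1=[CH:5][C@@H:10]2[C:1](=O)[O:9][C@H:8]1[C:7](Br)=[C:6]2C`

Today we look at one position, the group on C7, and at the four groups tried there: bromo, methoxy, methylthio and trifluoromethyl. Everything else in the molecule stays the same from member to member. Before any number, draw the bromo member for yourself, as a whole reaction: `C[C:2]1=[CH:5][C@@H:10]2[C:1](=O)[O:9][C@H:8]1[C:7](Br)=[C:6]2C>>C[c:2]1[cH:5][cH:10][c:6](C)[c:7](Br)[cH:8]1.O=[C:1]=[O:9]`.

What do you see? One molecule goes in and two come out. The reactant carries a six-membered carbon ring with two double bonds, and a bridge of two atoms spans that ring. The bridge consists of C1, which bears a doubly bonded oxygen, and O9. It is tied to the ring at C10 and at C8.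

Which bonds change? Follow the bridge with your pencil. Two bonds break in every member: C10-C1 and C8-O9. The bridge leaves as carbon dioxide, and O9-C1 rises to a double bond. What stays behind is a benzene ring with methyl groups on C2 and C6 and the varied group on C7.

Now put the other three reactants beside the first: `CO[C:7]1=[C:6](C)[C@@H:10]2[CH:5]=[C:2](C)[C@H:8]1[O:9][C:1]2=O` for methoxy, `CS[C:7]1=[C:6](C)[C@@H:10]2[CH:5]=[C:2](C)[C@H:8]1[O:9][C:1]2=O` for methylthio and `C[C:2]1=[CH:5][C@@H:10]2[C:1](=O)[O:9][C@H:8]1[C:7](C(F)(F)F)=[C:6]2C` for trifluoromethyl. Where does the varied group sit relative to the reacting bonds? C7 is bonded directly to C8, the ring end of C8-O9. Between C7 and C10 stands C6, and C10 is the ring end of C10-C1. You can read all of this off the drawing, and it is the same in all four members.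

How do the groups sort as drawn? The methoxy and methylthio groups make a pair: each joins C7 through one atom, oxygen in the first and sulfur in the second, and that atom carries a methyl group. The other two have nothing of that kind. The trifluoromethyl group joins C7 through a carbon that carries three fluorines, and the bromo group is one atom with nothing beyond it.

That leaves you with two open questions. How high is the barrier in each member? And which other quantity changes from member to member along with it? For those you need energies, and one convention covers them. Unless something else is named, an energy here is an electronic energy at ωB97M-V/def2-TZVP on geometries from B3LYP-D3(BJ)/def2-SVP in the gas phase, and a barrier is counted from the reactant at its lowest located minimum.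

So how high is the climb out of each reactant? In rising order of the barrier in electronic energy above the reactant at its lowest located minimum at ωB97M-V/def2-TZVP//B3LYP-D3(BJ)/def2-SVP in the gas phase: the methoxy member, 20.5 kcal/mol, and the trifluoromethyl member, 20.5 kcal/mol, and the bromo member, 20.8 kcal/mol, and the methylthio member, 21.4 kcal/mol, about the same. Put the two extremes side by side and you have a range of 0.9 kcal/mol between the lowest and the highest value of the barrier in electronic energy above the reactant at its lowest located minimum at ωB97M-V/def2-TZVP//B3LYP-D3(BJ)/def2-SVP in the gas phase in the series.

Now take one other quantity at a time, beginning with the whole reaction. Every member ends in a benzene ring and carbon dioxide. What is the reaction energy of each? In rising order of the reaction energy in electronic energy between the separate, relaxed molecules of the two sides at ωB97M-V/def2-TZVP//B3LYP-D3(BJ)/def2-SVP in the gas phase: the methoxy member, -44.1 kcal/mol; the bromo member, -41.1 kcal/mol, and the trifluoromethyl member, -40.5 kcal/mol, about the same; the methylthio member, -38.9 kcal/mol. Keep that order on your page next to the order of the barriers while we move on to the saddle point.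

There you will meet charges and the progress of bonds, and these need a definition too. Bond orders are Wiberg bond orders in the IAO basis and charges are IAO charges, at B3LYP-D3(BJ)/def2-SVP.

Where on the path does the saddle point lie? The transition state is early in all four members.

Which of the two breaking bonds has come further? Take the pair from the drawing to begin with, the groups joined through oxygen and sulfur. Their optimised structures have lengths of 1.71 Å for C10-C1 and 1.93 Å for C8-O9 at the transition state of the methoxy member, next to lengths of 1.73 Å for C10-C1 and 1.95 Å for C8-O9 at the transition state of the methylthio member. Beside them, put the other two, with lengths of 1.74 Å for C10-C1 and 1.95 Å for C8-O9 at the transition state of the bromo member and lengths of 1.75 Å for C10-C1 and 1.93 Å for C8-O9 at the transition state of the trifluoromethyl member.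

Now read those distances as progress along each bond. For the pair, C8-O9 is further along than C10-C1 at the transition state of the methoxy member, and at the transition state of the methylthio member, C10-C1 is less advanced than C8-O9. For the other two, at the transition state of the bromo member, C10-C1 is less advanced than C8-O9, and C8-O9 is further along than C10-C1 at the transition state of the trifluoromethyl member.

One quantity remains, the charge, and you should go to the atoms that the drawing singled out. C8 is the ring atom that gives up O9, and the varied group sits on its neighbour C7. What does C8 carry at the saddle point? In rising order of the charge on C8 at the transition state: the methoxy member, 0.01 e; the bromo member, 0.05 e, and the methylthio member, 0.05 e, and the trifluoromethyl member, 0.05 e, about the same.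

Then go to the other end of the bridge, to the ring atom that gives up C1. What do you find on C10, member by member? The calculation has C10 with a charge of -0.17 e at the transition state of the bromo member and C10 with a charge of -0.17 e at the transition state of the methoxy member. The two remaining saddle points have C10 with a charge of -0.18 e at the transition state of the methylthio member and C10 with a charge of -0.18 e at the transition state of the trifluoromethyl member.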